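Student: When the methylene carbon in `C[C:5]1=[C:7]([NH2:1])[CH2:2]OC1` moves from one alkene carbon to the other, where on the path does the transition state sit, and how high is it?

Tutor: Let us begin with what the drawing shows. The reactant is a ring of five atoms, one of them an oxygen. C7 and C5 are the two carbons of the double bond inside that ring. C7 carries the amino group with N1, and C5 carries a methyl group. C2 is a ring methylene that sits between C7 and the ring oxygen. With labels the step reads `C[C:5]1=[C:7]([NH2:1])[CH2:2]OC1>>C[C:5]1([C-:7]=[NH2+:1])CO[CH2:2]1`.

Two bonds change as drawn. C2-C7 breaks. C2-C5 forms. C2 stays attached to the oxygen throughout, so the ring contracts to four atoms, with C5 as a carbon bonded to four other carbons. C7 ends up outside the ring, drawn with a negative formal charge next to a positively charged N1. The three reacting carbons, C2, C5 and C7, make up a ring of three atoms at the transition state.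

What would one expect from the structures alone? The forecaster reasoned that the product gives up the double bond, takes on a smaller ring and leaves C7 with only two neighbours. The forecaster concluded that the step should cost a great deal of energy. It reasoned that the barrier would have to pay for all three of these losses at once. For so costly a step the forecaster expected a late transition state. The forecaster pictured C2 coming away from C7 before its new link to C5 would be well made. It thought that the migrating carbon would pass directly from one carbon to the other, so that the path should run in one stage with no intermediate.

Now we follow the path itself. Two conventions are needed: unless something else is named, an energy here is an electronic energy at B3LYP-D3(BJ)/def2-SVP in the gas phase, and a barrier is counted from the minimum at the reactant end of the path, and the bond orders are of Wiberg's kind, in the IAO basis and the charges are IAO charges.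

Look at the triangle of C2, C5 and C7 at the start of the stretch, and at how long its two changing sides are: 4% into the stretch of the path in which the bonds change, the electronic energy at B3LYP-D3(BJ)/def2-SVP in the gas phase stands at 44.8 kcal/mol above the minimum at the reactant end of the path; C2-C5 is 2.18 Å long (bond order 0.05), C2-C7 is 1.65 Å long (0.92).

Next, where is the top? The calculation gives that the transition state comes at 57% of the stretch of the path in which the bonds change. On the position: the blind forecast that the transition state would be late does not hold: judged by how far the bond changes have come, the transition state is central.

The height of that top comes out as a barrier of 83.2 kcal/mol in electronic energy above the minimum at the reactant end of the path at B3LYP-D3(BJ)/def2-SVP in the gas phase. A second level on the same geometry gives a barrier of 81.1 kcal/mol in electronic energy above the minimum at the reactant end of the path at ωB97M-V/def2-TZVP//B3LYP-D3(BJ)/def2-SVP in the gas phase. On the height: the blind forecast of 65.0 kcal/mol for the barrier in electronic energy above the minimum at the reactant end of the path at B3LYP-D3(BJ)/def2-SVP in the gas phase lies 18.2 kcal/mol under the calculated value.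

You may also ask about the sequence of the two bonds. For the old bond, C2-C7 reaches half of its change at 48% of the stretch of the path in which the bonds change. For the new bond, C2-C5 reaches half of its change at 54% of that stretch. On the sequence: the blind forecast that C2-C7 would change before C2-C5 along the path has the numbers leaning in its favour: they put C2-C7 ahead, though not by enough on every measure for a firm call.

On the shape of the path: the forecast that the path would run in one stage holds: along the path the bonds change in one stage.

Finally, look at the same triangle at the product end of the stretch, where C2 belongs to the ring of four atoms: 100% into the stretch of the path in which the bonds change, the electronic energy at B3LYP-D3(BJ)/def2-SVP in the gas phase stands at 66.6 kcal/mol above the minimum at the reactant end of the path; C2-C5 is 1.61 Å long (bond order 0.90), C2-C7 is 2.25 Å long (0.07).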